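`Fc1cccc([C:3]#[N+:9][O-:5])c1.C[C:6]#[C:8]CO>>C[c:6]1[o:5][n:9][c:3](-c2cccc(F)c2)[c:8]1CO`

`Fc1cccc([C:3]#[N+:9][O-:5])c1.C[C:6]#[C:8]Br>>C[c:6]1[o:5][n:9][c:3](-c2cccc(F)c2)[c:8]1Br`

Read from left to right, both reactions drawn here are of one class: each is a 1,3-dipolar cycloaddition of a nitrile oxide to an alkyne.

What stays the same in both reactions is the nitrile oxide: a benzene ring bearing a fluorine atom and, meta to that fluorine, the carbon C3, which is triple-bonded to N9. N9 carries a formal positive charge, and O5, attached to N9, carries a formal negative one. Each alkyne also has a methyl group on C6, the alkyne carbon triple-bonded to C8. In the hydroxymethyl member and the bromo member alike, two bonds form, C3-C8 and O5-C6, and no bond breaks as drawn: C3-N9 and C8-C6 remain, each drawn triple in the reactants and as a ring bond in the product. The one group that is changed sits on C8, an atom that receives one of the new bonds. In the hydroxymethyl member it is a hydroxymethyl group, joined to C8 through its methylene carbon; in the bromo member it is a bromine atom, bonded directly to C8. The products are isoxazoles. Each has a ring of five atoms, running O5, N9, C3, C8, C6 and back to O5. In each product, C6 bears the methyl group, C3 bears the fluorophenyl ring, and C8 keeps its group.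

Electronic energy and the level B3LYP-D3(BJ)/def2-SVP apply to every barrier here; a gap is called only where it is larger than 1.0 kcal/mol; for either member a barrier is the height above the separated molecules; no structure is optimised anew in the solvent model: the geometries are the gas-phase ones.

In the gas phase the barrier is 11.3 kcal/mol for the hydroxymethyl member and 11.9 kcal/mol for the bromo member, a gap of 0.6 kcal/mol: too close to call.

The hydroxymethyl member comes to a barrier of 12.8 kcal/mol in a conductor-like polarizable continuum model of acetonitrile, the bromo member to one of 13.9 kcal/mol: the hydroxymethyl member has the lower barrier, by 1.1 kcal/mol.

The hydroxymethyl member's barrier moves by +1.5 kcal/mol from the gas phase to the conductor-like model of acetonitrile, the bromo member's by +2.0 kcal/mol; the gap, the bromo member's barrier less the hydroxymethyl member's, goes from +0.6 kcal/mol to +1.1 kcal/mol: a move of 0.5 kcal/mol.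

Among 244 counted pairs that 171 reactions of the class form, a barrier's move has a median size of 2.0 kcal/mol, a gap's move one of 0.4 kcal/mol, and eight of ten gaps move by no more than 0.9 kcal/mol; of the 130 pairs whose gap is called in the gas phase, the order in the conductor-like model of acetonitrile is the same in 107, the reverse in none and too close to call in 23; this pair is among those counted.

Should a further pair of this class come up, the gap in the conductor-like model of acetonitrile is usually found within 0.9 kcal/mol of the gap in the gas phase; a barrier by itself moves by 2.0 kcal/mol in the median, at least twice as far as a gap (0.4 kcal/mol); none of these numbers says how accurate the continuum model is.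

With 0.5 kcal/mol, the move of this pair's gap lies within the allowance of 0.9 kcal/mol; the order of the two is too close to call in the gas phase and called in the conductor-like model of acetonitrile, with the hydroxymethyl member the lower.

How often such an estimate holds was counted on some computed cases of the class; for further cases it may hold less often.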